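The starting point is `C[B:3](C)[C@@H:9]1[CH:2]=[CH:5][C:7](c2ccncc2)=[CH:6]1>>C[B:3](C)[C@H:2]1[CH:9]=[CH:6][C:7](c2ccncc2)=[CH:5]1`. On the left, boron B3 carries two methyl groups and is bonded to C9, which also holds one hydrogen. The ring neighbours of C9 are C2 and C6, each with one hydrogen. C2 is double-bonded to C5, and C6 is double-bonded to C7. C7 carries a pyridine ring, joined through the carbon opposite its nitrogen. The drawn molecule holds a five-membered carbon ring, and the boron group stands on its one saturated carbon.

What has to change in the drawing? On the right, boron is bonded to C2, and C9 has become a ring carbon with a double bond. B3-C2 forms and B3-C9 breaks. C9-C6 rises to a double bond, and C5-C7 rises to a double bond. C2-C5 drops to a single bond, and C7-C6 drops to a single bond. The pyridine ring stays on C7 throughout. As drawn, from left to right, this step is a [1,5]-sigmatropic shift of a boryl group around a cyclopentadiene ring. The two sides of this step are mirror images of one molecule, which a drawing without stereo marks does not show: the step is degenerate.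

Two questions are open. How high is the saddle point between the two sides, and how far does that number differ from one level to the next? The saddle point and the minima on both sides were optimised at B3LYP-D3(BJ)/def2-SVP, and every other level here is a single point on those geometries.

So, what does the level of the optimisation give? Unless something else is named, an energy here is an electronic energy at B3LYP-D3(BJ)/def2-SVP in the gas phase, and a barrier is counted from the reactant at its lowest located minimum. The calculation gives a 4.3 kcal/mol barrier in electronic energy above the reactant at its lowest located minimum at B3LYP-D3(BJ)/def2-SVP in the gas phase. Beside it stands a reaction energy in electronic energy between the separate, relaxed molecules of the two sides at B3LYP-D3(BJ)/def2-SVP in the gas phase that comes to 0.0 kcal/mol.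

What happens when the dispersion term is taken away? That single point has a 4.7 kcal/mol barrier in electronic energy above the reactant at its lowest located minimum at B3LYP/def2-SVP//B3LYP-D3(BJ)/def2-SVP in the gas phase. For the two sides it has a reaction energy in electronic energy between the separate, relaxed molecules of the two sides at B3LYP/def2-SVP//B3LYP-D3(BJ)/def2-SVP in the gas phase that comes to 0.0 kcal/mol. At B3LYP-D3(BJ)/def2-SVP, in electronic energy, the D3(BJ) dispersion term moves the barrier, counted from the reactant at its lowest located minimum, by 0.4 kcal/mol, which counts as about the same.

What does another functional on the same basis set give? Here the computed result is a 1.7 kcal/mol barrier in electronic energy above the reactant at its lowest located minimum at PBE0-D3(BJ)/def2-SVP//B3LYP-D3(BJ)/def2-SVP in the gas phase. The two sides are separated by a reaction energy in electronic energy between the separate, relaxed molecules of the two sides at PBE0-D3(BJ)/def2-SVP//B3LYP-D3(BJ)/def2-SVP in the gas phase that comes to 0.0 kcal/mol. Going from B3LYP-D3(BJ)/def2-SVP to PBE0-D3(BJ)/def2-SVP//B3LYP-D3(BJ)/def2-SVP, in electronic energy in the gas phase, lowers the barrier, counted from the reactant at its lowest located minimum, by 2.6 kcal/mol.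

One level remains, and it changes the functional and the basis set in one move. What does it give? This single point yields a 3.8 kcal/mol barrier in electronic energy above the reactant at its lowest located minimum at ωB97M-V/def2-TZVP//B3LYP-D3(BJ)/def2-SVP in the gas phase. The two sides stand at a reaction energy in electronic energy between the separate, relaxed molecules of the two sides at ωB97M-V/def2-TZVP//B3LYP-D3(BJ)/def2-SVP in the gas phase that comes to 0.0 kcal/mol. Going from B3LYP-D3(BJ)/def2-SVP to ωB97M-V/def2-TZVP//B3LYP-D3(BJ)/def2-SVP, in electronic energy in the gas phase, moves the barrier, counted from the reactant at its lowest located minimum, by 0.5 kcal/mol, which counts as about the same.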